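Which bonds have to be made and broken in `C[C:2]1=[CH:12][CH:11]=[C:8](C(F)(F)F)[CH2:10][CH2:4]1.[CH2:13]=[CH2:7]>>C[c:2]1[cH:12][cH:11][c:8](C(F)(F)F)[cH:10][cH:4]1.[CH3:13][CH3:7]`?

The step drawn here, read from left to right, is a transfer of two hydrogens from a dihydroarene to an alkene, drawn as one step.

What is the ring that carries the hydrogens? The molecule `C[C:2]1=[CH:12][CH:11]=[C:8](C(F)(F)F)[CH2:10][CH2:4]1` has a six-membered carbon ring in which C2-C12 and C11-C8 are drawn double. C2 bears a methyl group and C8 the trifluoromethyl group, while C12 and C11 bear one hydrogen each. The remaining two ring atoms, C10 and C4, are neighbouring methylene carbons, with C10 bonded to C8 and C4 bonded to C2.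

Which hydrogens are lost from this ring? H10 sits on C10 and H4 on C4, and the bonds H10-C10 and C4-H4 break.

Where do these two hydrogens end up? The partner is ethene, `[CH2:13]=[CH2:7]`, with C13 and C7 joined by a double bond. H10-C13 forms, H4-C7 forms, and C13-C7 drops to a single bond, giving ethane, `CC`.

What is new in the ring? In `C[c:2]1[cH:12][cH:11][c:8](C(F)(F)F)[cH:10][cH:4]1` it is a benzene ring, and C10 and C4 each bear a single hydrogen.

Barriers from the separated molecules, in electronic energy, in the gas phase, on geometries optimised at B3LYP-D3(BJ)/def2-SVP.

+11.1 kcal/mol: by so much this step's barrier moves from B3LYP-D3(BJ)/def2-SVP, 22.7 kcal/mol, to ωB97M-V/def2-TZVP, 33.8 kcal/mol. The median move among 50 steps of its class computed alike is +11.4 kcal/mol; the middle eight tenths reach from +10.8 kcal/mol to +12.1 kcal/mol: this step lies inside that span. Take what B3LYP-D3(BJ)/def2-SVP gives for the barrier of a next step computed alike, add the class's median, and the result estimates the ωB97M-V/def2-TZVP barrier within an allowance of 0.7 kcal/mol: for eight of ten or more of the counted steps the allowance was enough. Two distances for this step: 11.1 kcal/mol between its barriers at B3LYP-D3(BJ)/def2-SVP and at ωB97M-V/def2-TZVP as they stand, 0.3 kcal/mol once the median is added (34.1 kcal/mol): the latter is within the allowance. The 50 steps counted do not include this step.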